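Which bonds change in the step `C[C:2](=O)[N:9](C)[CH:8](C)CO>>C/[N:9]=[C:8](\C)CO.C[CH:2]=O`, and how does its barrier stand among those of its class?

The bonds change in a ring of four atoms at the saddle point: C2, N9, C8 and H8. A carbon-hydrogen bond forms, a carbon-hydrogen bond breaks, a carbon-nitrogen bond breaks and a carbon-nitrogen single bond becomes a double bond: this step and the other members of its class, steps that start from one molecule, taken from two public data sets and computed anew, share this pattern of bonds. The sorting looks at the changing bonds and at which of them share an atom, at nothing beyond in the molecule; the members hold up to 10 non-hydrogen atoms.

The reactant `C[C:2](=O)[N:9](C)[CH:8](C)CO` is a tertiary amide. Its carbonyl carbon C2 bears a methyl group and the carbonyl oxygen, and is bonded to the amide nitrogen N9. N9 has three carbon neighbours: C2, a methyl group and C8. C8 has four different neighbours: N9, H8, a methyl group and a hydroxymethyl group. H8 and C2 thus stand on the two neighbouring atoms C8 and N9, and these four atoms make up the chain that closes on itself through the new contact between C2 and H8.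

In the step, C8-H8 breaks and N9-C2 breaks, and the one molecule gives two. In the imine `C/[N:9]=[C:8](\C)CO`, C8-N9 rises to a double bond, and C8 has lost its hydrogen. In acetaldehyde `C[CH:2]=O`, C2-H8 forms, and C2 now bears the former H8 where it bore N9.

The two barriers told here count from the minimum at the reactant end of the path; in this class one molecule passes through the saddle point; all at B3LYP-D3(BJ)/def2-SVP, geometries and harmonic frequencies too, as an ideal gas at 298.15 K and 1 atm. The Gibbs free energy of activation is the electronic barrier plus the changes in zero-point energy and thermal enthalpy, plus the entropy term, which is minus the temperature times the change in entropy. In free energy the barrier of this step reads 74.8 kcal/mol, in electronic energy 77.8 kcal/mol: they differ by the correction, -3.0 kcal/mol. 83 steps of the class are counted: their median correction is -3.5 kcal/mol, and four of five run from -5.1 kcal/mol to -2.4 kcal/mol; this step's correction lies inside that range. Taking 3.5 kcal/mol off the electronic barrier of each of these steps gave the one in free energy to within 1.6 kcal/mol in at least four cases in five: the margin to keep. What the median correction gives here, 74.3 kcal/mol, misses the computed 74.8 kcal/mol by 0.5 kcal/mol: inside the margin.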